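Bonds first, and here is the step: `[Au+:1]<-1(<-[P:6](C)(C)C)<-[C:5](#[C:4]1C)c1c([NH2:7])c(ccc1)[O:3]Cc1cc(-c2sc(Cl)cc2)on1>>[Au:1](<-[P:6](C)(C)C)[C:5]1c2cccc(c2[NH2+:7][C:4]=1C)[O:3]Cc1noc(-c2ccc(s2)Cl)c1`

By the drawing, C4-N7 forms, and Au1-C4 breaks. What happens here is the attack of an ortho heteroatom on an aryl alkyne bound to gold. Arrows in the drawing mark atoms through which ligands lend electrons to the metal, and arrows from neighbouring carbons stand for one side-on hold. The ligands on Au1 at the start include trimethylphosphine. The other ligand on Au1 is the alkyne, held through C4 and C5. The system holds one positive charge, and no counterion was included. The origin of both energies and geometries is OrbMol v2, a neural network potential. I see a methyl group on C4 and an aryl ring on C5. That ring carries N7 and, beside it, O3. Past O3 come a methylene, an isoxazole and a chlorothiophene. This is one step of the cycle, from a complex taken as already formed. In the end drawing, the new ring holds N7, C4, C5 and two aryl carbons. N7 there carries H7 and a positive charge, and Au1 keeps P6 and C5.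

The forecaster had the drawing, the kind of step, the method and a note on the starting form, and no number. The forecaster took the trimethylphosphine as a strong donor that left the cationic gold a moderately soft acid, with the hold on C4 probably the longer one. It reasoned that, to close the ring, gold had to slip fully onto C5 while N7 attacked C4 from the face opposite the metal. It judged the closure endo, with the rigid aryl tether holding N7 away from C4 at an awkward angle, and it reasoned that the alkyne had to bend to bring them together. It expected the methyl on C4 to help by stabilising positive charge there and the aryl on C5 to work mildly against that polarisation, and it rated N7 only a fair nucleophile, its lone pair partly delocalised into the ring, while an N7-H7 contact to O3 might cost a little at the start. The forecaster concluded that all this pointed to a modest barrier, with the remote isoxazole and chlorothiophene as spectators. It judged the step exothermic, as a carbon-nitrogen sigma bond and a strong gold-vinyl bond replaced a pi bond and the side-on hold, yet it reasoned that the ammonium had lost its nitrogen conjugation, which limited the driving force. The saddle was placed slightly early to central.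

Now the calculation, and the energies come first. OrbMol v2 imitates ωB97M-V/def2-TZVPD; a small network trained at that level on similar steps corrected the electronic energies. The electronic energies hold no zero-point energy. Barriers are counted from the starting minimum, as gas-phase electronic energy. This step carries an activation barrier of 12.1 kcal/mol. One initial conformer stands behind the barrier. For the barrier the guess stood at 13.0 kcal/mol, 0.9 kcal/mol too high. The second minimum sits 10.7 kcal/mol below the first. The guess of -9.0 kcal/mol for the end minus the start proved 1.7 kcal/mol too high.

Now I go to the distances. I take the new bond. At the top C4-N7 is 2.35 Å, at the finish 1.52 Å. On C4-N7 in the transition state the forecaster named 2.05 Å, which is 0.30 Å too short. Then I take the bond that goes. At the top Au1-C4 is 2.71 Å; it is 2.26 Å at the outset and 3.06 Å at the finish. For Au1-C4 at the saddle the guess stood at 2.65 Å, 0.06 Å too short. I follow the gold onto its other carbon. Au1-C5 comes to 2.12 Å at the top, against 2.33 Å at the outset and 2.07 Å at the finish. At the outset the hold on C4 is the shorter of the two, so the guess that it was the longer one missed. Then the alkyne itself. At the top C5-C4 is 1.25 Å; it is 1.23 Å at the outset and 1.34 Å at the finish. Then the angles. The angle Au1-C5-C4 runs from 72° through 104° at the top to 127°. The angle P6-Au1-C5 passes from 176° at the top to 179° at the finish. The phosphine comes next. Au1-P6 is 2.29 Å at the outset, 2.30 Å at the top and 2.31 Å at the finish. One contact is left. The distance H7···O3 runs from 2.2 Å through 2.5 Å at the top to 2.8 Å.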